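Look at the drawing and read off which groups sit on or next to the reacting atoms: `CC(=O)/[CH:3]=[N+:4](/C)[O-:9].O=[N+]([O-])[CH:8]=[CH2:2]>>CC(=O)[C@H:3]1[N:4](C)[O:9][CH2:2][C@@H:8]1[N+](=O)[O-]`. As drawn, from left to right, this step is a 1,3-dipolar cycloaddition of a nitrone to an alkene. What sits at C3? The nitrone carries an acetyl group and one hydrogen on C3, and C3 is double-bonded to N4. N4 bears a methyl group and a formal positive charge, and its neighbour O9 bears a formal negative charge. Now turn to the other molecule, an alkene of two carbons: C8 holds a nitro group and one hydrogen, and C2 is a methylene end. Which atoms meet? On the product side you find two new bonds, C3-C8 and O9-C2. The C3-N4 bond drops to a single bond, and the C8-C2 bond drops to a single bond. What is the product, then? It is one molecule, built on a ring of five atoms that runs C3, N4, O9, C2, C8. N4 and O9 carry no formal charge there. The product is drawn with a defined configuration at both C3 and C8. By reaction energy is meant the difference between the separate, relaxed molecules of the two sides; the comparison is of electronic energies in the gas phase; one set of geometries, optimised at B3LYP-D3(BJ)/def2-SVP, serves both levels. This step's reaction energy reads -29.5 kcal/mol at B3LYP-D3(BJ)/def2-SVP and -34.6 kcal/mol at ωB97M-V/def2-TZVP; that is a shift of -5.1 kcal/mol. For this class (482 counted steps), shifts run from -6.0 kcal/mol to -2.4 kcal/mol in eight cases of ten, with a median of -3.8 kcal/mol; among those counted, this step lies inside that span. On a further step of the class, the estimate of the reaction energy at ωB97M-V/def2-TZVP is the value at B3LYP-D3(BJ)/def2-SVP less 3.8 kcal/mol, allowing 2.2 kcal/mol, as far as that span reaches from the median; such a margin covers the move from one level to the other and says nothing of the error left at the second. For this step the rule yields -29.5 kcal/mol less 3.8 kcal/mol, that is -33.3 kcal/mol; the calculation at ωB97M-V/def2-TZVP has -34.6 kcal/mol; 1.3 kcal/mol apart, inside the margin.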